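The isopropyl member: `CC(C)/[N:6]=[CH:4]/[O:9][C:1](C)=O>>CC(C)[N:6]([C:1](C)=O)[CH:4]=[O:9]`. The 2-chlorophenyl member: `C[C:1](=O)[O:9]/[CH:4]=[N:6]/c1ccccc1Cl>>C[C:1](=O)[N:6](c1ccccc1Cl)[CH:4]=[O:9]`. Read from left to right, both reactions drawn here are of one class: each is a Mumm rearrangement.

The reacting core is the same in both reactions. In the isopropyl member and the 2-chlorophenyl member alike, the reactant holds an acetyl group whose carbonyl carbon C1 is bonded to O9. O9 is bonded in turn to C4, a carbon that carries one hydrogen and stands in a double bond to N6. The atoms C1, O9, C4 and N6 make up an open chain in each reactant. In both reactions, N6-C1 forms and O9-C1 breaks, and the acetyl group ends on nitrogen. In the same step, C4-N6 drops to a single bond and C4-O9 rises to a double bond. The one group that differs stands directly on N6, an atom that gains a bond. In the isopropyl member, N6 carries an isopropyl group, bonded through its central carbon. In the 2-chlorophenyl member, N6 is bonded to a carbon of a benzene ring, with chlorine on the neighbouring ring carbon. Each product has N6 bonded to three carbons: C1 of the acetyl group, C4 as a formyl carbon with O9 as its carbonyl oxygen, and the linking carbon of the varied group.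

Both kinds of energy are computed on one set of geometries, optimised at B3LYP-D3(BJ)/def2-SVP, with the harmonic frequencies from there; the two barriers have the same kind of zero: the reactant at its lowest located minimum; at 1.0 kcal/mol or less a gap counts as too close to call; the barriers are given at B3LYP-D3(BJ)/def2-SVP, in the gas phase, all of them; the free energies are for 298.15 K, each molecule taken as an ideal gas at 1 atm. In electronic energy the calculation gives 23.5 kcal/mol for the isopropyl member and 18.0 kcal/mol for the 2-chlorophenyl member: the two lie 5.5 kcal/mol apart, and the 2-chlorophenyl member has the lower barrier. The barriers in free energy are 23.4 kcal/mol for the isopropyl member and 18.0 kcal/mol for the 2-chlorophenyl member; between the two lies a gap of 5.4 kcal/mol, the 2-chlorophenyl member being the lower. The barriers move by -0.1 kcal/mol for the isopropyl member and by 0.0 kcal/mol for the 2-chlorophenyl member between electronic energy and free energy: the gap (the 2-chlorophenyl member's barrier less the isopropyl member's) goes from -5.5 kcal/mol to -5.4 kcal/mol and so moves by 0.1 kcal/mol. Across 141 counted pairs of 117 reactions in this class, the sizes of the moves have these medians: 0.3 kcal/mol for a barrier, 0.3 kcal/mol for a gap; for eight of ten gaps the move is 0.6 kcal/mol or less; 74 of the pairs have a gap that is called in electronic energy: in free energy the order is kept in 69 of these, turned round in none and too close to call in 5; the count takes in this pair too. For a further pair of this class, the gap in electronic energy stands for the gap in free energy, give or take 0.6 kcal/mol in eight cases of ten; a barrier's own median move, 0.3 kcal/mol, does not exceed a gap's 0.3 kcal/mol; the 0.6 kcal/mol comes from the spread of the gaps' moves and says nothing of the error of the harmonic treatment. With 0.1 kcal/mol, the move of this pair's gap lies within the allowance of 0.6 kcal/mol; the 2-chlorophenyl member has the lower barrier in electronic energy and in free energy alike: the order holds.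

How often such an estimate holds was counted on some computed cases of the class; for further cases it may hold less often.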